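The bonds to be made and broken are read from the drawn reaction `N#Cc1cccc(C[N+:2]([B-:6](F)(F)[CH2:4][CH:7]=[CH2:5])=[CH2:1])c1>>N#Cc1cccc(C[N:2]([B:6](F)F)[CH2:1][CH2:5][CH:7]=[CH2:4])c1`: C5-C1 forms and C4-B6 breaks. In the reactant, B6 carries two fluorines, the allyl chain through C4, and N2. N2 has a positive formal charge and B6 a negative one; N2 is doubly bonded to the methylene carbon C1 and also bears a benzyl group with a cyano group on its ring. The terminal carbon C5 of the allyl chain is the atom that becomes bonded to C1. Along the chain, C7-C4 rises to a double bond and C5-C7 drops to a single bond. N2-C1 drops to a single bond as well, and the product has neither of the two formal charges. As drawn, from left to right, this step is a transfer of the allyl group from boron to the imine carbon within the adduct of an allylborane with an imine, over a ring of six, giving an aminoborane.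

The saddle point of this step and the minima on both sides were optimised at B3LYP-D3(BJ)/def2-SVP in the gas phase. At the saddle point the reacting atoms form a ring of six atoms, a chair. Every other level here is a single point on those optimised structures. What does a change of level do to the barrier of this step? Which way does each single point shift it, and by how much? How high is the barrier at each level, and what reaction energy does each level give? The setting, unless another is named: electronic energy, B3LYP-D3(BJ)/def2-SVP, the gas phase, with a barrier measured from the reactant at its lowest located minimum.

The first single point keeps the functional of the optimisation and changes the basis set: going from B3LYP-D3(BJ)/def2-SVP to B3LYP-D3(BJ)/6-31G(d)//B3LYP-D3(BJ)/def2-SVP, in electronic energy in the gas phase, moves the barrier, counted from the reactant at its lowest located minimum, by 0.5 kcal/mol: the two values count as about the same. The second keeps that basis set and takes up another functional: going from B3LYP-D3(BJ)/def2-SVP to M06-2X/6-31G(d)//B3LYP-D3(BJ)/def2-SVP, in electronic energy in the gas phase, moves the barrier, counted from the reactant at its lowest located minimum, by 0.5 kcal/mol: the two values count as about the same. The third stays with that other functional on a further basis set: going from B3LYP-D3(BJ)/def2-SVP to M06-2X/6-311+G(d,p)//B3LYP-D3(BJ)/def2-SVP, in electronic energy in the gas phase, raises the barrier, counted from the reactant at its lowest located minimum, by 1.8 kcal/mol. The fourth uses that functional once again, on yet another basis set: going from B3LYP-D3(BJ)/def2-SVP to M06-2X/def2-TZVP//B3LYP-D3(BJ)/def2-SVP, in electronic energy in the gas phase, raises the barrier, counted from the reactant at its lowest located minimum, by 1.8 kcal/mol.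

Now the barriers themselves, in the same order of levels. For the optimised structures, the calculation gives a barrier of 4.8 kcal/mol in electronic energy above the reactant at its lowest located minimum at B3LYP-D3(BJ)/def2-SVP in the gas phase. The first single point yields a barrier of 4.3 kcal/mol in electronic energy above the reactant at its lowest located minimum at B3LYP-D3(BJ)/6-31G(d)//B3LYP-D3(BJ)/def2-SVP in the gas phase. The second yields a barrier of 5.3 kcal/mol in electronic energy above the reactant at its lowest located minimum at M06-2X/6-31G(d)//B3LYP-D3(BJ)/def2-SVP in the gas phase. The third comes to a barrier of 6.6 kcal/mol in electronic energy above the reactant at its lowest located minimum at M06-2X/6-311+G(d,p)//B3LYP-D3(BJ)/def2-SVP in the gas phase. The fourth comes to a barrier of 6.6 kcal/mol in electronic energy above the reactant at its lowest located minimum at M06-2X/def2-TZVP//B3LYP-D3(BJ)/def2-SVP in the gas phase.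

The reaction energies stand in the same order of levels. For the optimised minima, the step has a -24.7 kcal/mol reaction energy in electronic energy between the reactant and the product, each at its lowest located minimum at B3LYP-D3(BJ)/def2-SVP in the gas phase. The first single point yields a -25.1 kcal/mol reaction energy in electronic energy between the reactant and the product, each at its lowest located minimum at B3LYP-D3(BJ)/6-31G(d)//B3LYP-D3(BJ)/def2-SVP in the gas phase. The second yields a -26.8 kcal/mol reaction energy in electronic energy between the reactant and the product, each at its lowest located minimum at M06-2X/6-31G(d)//B3LYP-D3(BJ)/def2-SVP in the gas phase. The third comes to a -25.5 kcal/mol reaction energy in electronic energy between the reactant and the product, each at its lowest located minimum at M06-2X/6-311+G(d,p)//B3LYP-D3(BJ)/def2-SVP in the gas phase. The fourth comes to a -26.7 kcal/mol reaction energy in electronic energy between the reactant and the product, each at its lowest located minimum at M06-2X/def2-TZVP//B3LYP-D3(BJ)/def2-SVP in the gas phase.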